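`C[C:9](=[O:5])[C:4](C(F)(F)F)=[C:8]=[O:1].[CH:2]#[CH:3]>>C[c:9]1[o:5][cH:2][cH:3][c:8](=[O:1])[c:4]1C(F)(F)F`

`C[C:9](=[O:5])[C:4](c1ccccn1)=[C:8]=[O:1].[CH:2]#[CH:3]>>C[c:9]1[o:5][cH:2][cH:3][c:8](=[O:1])[c:4]1-c1ccccn1`

One class holds both reactions shown: taken from left to right as drawn, either one is a [4+2] cycloaddition of an alpha-oxoketene with an alkyne to a 4H-pyran-4-one.

One group is the whole change between the two drawings: the trifluoromethyl member has a trifluoromethyl group on C4, the 2-pyridyl member a 2-pyridyl ring, bonded to C4 through the ring carbon beside the nitrogen. Left-hand side of each member: two molecules. One is the alpha-oxoketene. Its C4 carries the varied group and is double-bonded to C8, the ketene carbon, which is double-bonded to O1; C4 is also single-bonded to C9, the carbonyl carbon holding O5 and a methyl group. The other is the alkyne, C2 and C3 joined by a triple bond. Right-hand side of each member: one molecule with a six-membered ring. Its ring runs O5, C2, C3, C8, C4, C9 and back to O5, with O1 as the ketone oxygen on C8. Two bonds form, O5-C2 and C8-C3, and no bond breaks. C9-C4 rises to a double bond. O5-C9 drops to a single bond, and so does C4-C8. C2-C3, a triple bond on the left, is a double bond on the right. On both sides of both members, the varied group stands on C4. That carbon takes neither new bond, but its bonds to C8 and C9 are two of those that change. C8, an end of a new bond, is bonded directly to C4; O5, an end of the other, is one atom on, past C9.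

Only the medium changes; the reaction energies stay electronic and at B3LYP-D3(BJ)/def2-SVP; the four numbers rest on the structures optimised in the gas phase; a difference of 1.0 kcal/mol or less is too close to call; above that, the lower reaction energy is the more negative or less positive one; one definition serves both members: right-hand side less left-hand side, taken between the separate, relaxed molecules of the two sides.

The trifluoromethyl member has a reaction energy of -63.4 kcal/mol in the gas phase, the 2-pyridyl member one of -62.9 kcal/mol: a difference of 0.5 kcal/mol, too close to call.

The reaction energies in a conductor-like polarizable continuum model of toluene are -63.8 kcal/mol (the trifluoromethyl member) and -62.0 kcal/mol (the 2-pyridyl member); the difference comes to 1.8 kcal/mol, and the lower value belongs to the trifluoromethyl member.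

Subtracting the trifluoromethyl member's reaction energy from the 2-pyridyl member's gives the energy of a formal exchange: the 2-pyridyl member's reaction forwards, the trifluoromethyl member's backwards.

Between the gas phase and the conductor-like model of toluene the shifts in reaction energy are -0.4 kcal/mol for the trifluoromethyl member, +0.9 kcal/mol for the 2-pyridyl member; the difference between the two changes by 1.3 kcal/mol, from +0.5 kcal/mol to +1.8 kcal/mol.

Within the class (333 counted pairs from 229 reactions), a pair's difference changes by a median of 0.2 kcal/mol, against 0.6 kcal/mol for a reaction energy alone, both as sizes; in eight pairs out of ten the change is 0.5 kcal/mol or less; for the 217 pairs that can be ranked in the gas phase, the ranking in the conductor-like model of toluene is the same in 207, reversed in none and too close to call in 10; this pair was itself counted.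

In the case of one more pair from this class, carry the difference in the gas phase over unchanged; eight times out of ten the difference in the conductor-like model of toluene lies within 0.5 kcal/mol of that; in 207 of the 217 ranked pairs the lower member stays the same; for a single reaction energy the median shift is 0.6 kcal/mol, two times the difference's 0.2 kcal/mol or more; agreement between the two settings is counted; the accuracy of the continuum model is a separate matter.

In this pair the difference changes by 1.3 kcal/mol, outside the rule's 0.5 kcal/mol; in the gas phase no lower member can be named, while in the conductor-like model of toluene the trifluoromethyl member lies lower.

How often such an estimate holds was counted on some computed cases of the class; for further cases it may hold less often.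

B3LYP-D3(BJ)/def2-SVP puts the gas-phase reaction energies too low: on the same geometries ωB97M-V/def2-TZVP gives -56.4 kcal/mol for the trifluoromethyl member and -56.0 kcal/mol for the 2-pyridyl member.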